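`C[C:2](=[S:7])[O:5][c:6]1ccccc1-c1ccncc1`

Notes to self, starting at the reacting atoms of the left-hand molecule. C2 carries a methyl group, a double bond to S7 and a single bond to O5. O5 links C2 to C6, a carbon of a benzene ring, and C6 carries no hydrogen. The ring carbon next door to C6 bears a pyridine ring, joined through the pyridine carbon opposite the nitrogen. Here is the whole reaction as drawn: `C[C:2](=[S:7])[O:5][c:6]1ccccc1-c1ccncc1>>C[C:2]([S:7][c:6]1ccccc1-c1ccncc1)=[O:5]`.

The step drawn here, read from left to right, is a 1,3 shift of an aryl group from oxygen to sulfur in O-aryl thiono compounds.

The left-hand molecule is a thiono ester of acetic acid, with the biaryl unit on oxygen. Reading along its chain gives S7, C2, O5, C6, and S7 is the terminal atom with C2 as its one neighbour. The right-hand molecule is a thiol ester of acetic acid, with the biaryl unit on sulfur. Its chain reads O5, C2, S7, C6, and O5 is now the terminal atom. The two molecules are isomers, and neither carries a formal charge. C6-S7 is the new bond on the product side, and C6-O5 is gone from it. Across the same step, O5-C2 rises to a double bond and C2-S7 drops to a single bond. On the right, C2 carries the methyl group, a double bond to O5 and a single bond to S7, and S7 has two neighbours, C2 and C6.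

A reaction energy is the difference between the reactant and the product, each at its lowest located minimum; one set of geometries, optimised at B3LYP-D3(BJ)/def2-SVP, serves both levels; all energies are electronic energies in the gas phase. This step's reaction energy reads -10.1 kcal/mol at B3LYP-D3(BJ)/def2-SVP and -11.1 kcal/mol at ωB97M-V/def2-TZVP: the reaction energy shifts by -1.0 kcal/mol. For this class (253 counted steps), the shift has a median of -1.4 kcal/mol, eight of ten from -1.9 kcal/mol to -1.0 kcal/mol; this step, one of those counted, lies at the upper end of that span. As to a further step of the class, the class's rule gives that step's reaction energy at ωB97M-V/def2-TZVP as the one at B3LYP-D3(BJ)/def2-SVP less 1.4 kcal/mol, usually to within 0.5 kcal/mol (how far that span reaches from its median); what the margin covers is the shift's spread among the counted steps, not the error of either level. On this step: -10.1 kcal/mol less 1.4 kcal/mol gives -11.5 kcal/mol, against -11.1 kcal/mol at ωB97M-V/def2-TZVP; the two values lie 0.4 kcal/mol apart, inside the margin; the rule aside, 1.0 kcal/mol separates the value at B3LYP-D3(BJ)/def2-SVP from the value at ωB97M-V/def2-TZVP.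

How often such an estimate holds was counted on some computed cases of the class; for further cases it may hold less often.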